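The question is which bonds change in this step, between which atoms, and what barrier it has.

In the drawn reaction `C[C@@:3]1([CH:9]=O)[CH:6]=[CH:7][CH:8]=[C:5]1C(F)(F)F>>C[C:3]1=[CH:6][CH:7]=[CH:8][C@:5]1(C(F)(F)F)[CH:9]=O`, a methyl group and a formyl group sit on C3, and a trifluoromethyl group sits on C5, the ring carbon bonded directly to C3.

As drawn, from left to right, this step is a [1,5]-sigmatropic shift of an acyl group around a cyclopentadiene ring.

The reactant `C[C@@:3]1([CH:9]=O)[CH:6]=[CH:7][CH:8]=[C:5]1C(F)(F)F` has a ring of five carbons: C3, C6, C7, C8 and C5. C3 is its one saturated ring carbon and a stereocentre. It has four carbon neighbours, namely the methyl carbon, the formyl carbon C9, and the ring atoms C5 and C6, and it bears no hydrogen. C5 bears no hydrogen either, while C6, C7 and C8 each bear one. The ring double bonds are C7-C6 and C5-C8, and the single bond C8-C7 joins them. C9 bears one hydrogen and a double bond to oxygen, and neither changes in this step. The molecule is neutral, and the product `CC1=CC=C[C@@]1(C=O)C(F)(F)F` has the same atoms.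

One bond breaks and one forms: C9-C3 breaks, and C9-C5 forms. Four ring bonds change order in the same step. C7-C6 drops to a single bond, C5-C8 drops to a single bond, C3-C6 rises to a double bond, and C8-C7 rises to a double bond.

In the product, C5 is the saturated ring carbon and the stereocentre, and it bears both the trifluoromethyl group and the formyl group, while C3 bears the methyl group and is a doubly bonded ring carbon.

B3LYP-D3(BJ)/def2-SVP for energies, geometries and harmonic frequencies alike, an ideal gas at 298.15 K and 1 atm; in this class one molecule passes through the saddle point, and barriers count from the reactant at its lowest located minimum. Added here are the changes in zero-point energy and thermal enthalpy and the entropy term, which is minus the temperature times the change in entropy. The barrier goes from 25.6 kcal/mol in electronic energy to 24.9 kcal/mol in free energy: by -0.7 kcal/mol. Over 145 counted reactions of the class: a median of -0.6 kcal/mol, -1.4 kcal/mol to +0.1 kcal/mol for four in five; here it lies inside that range. A margin of 0.8 kcal/mol around the electronic barrier less 0.6 kcal/mol took in at least four in five of these reactions: keep it for a further reaction. Here: 25.0 kcal/mol with the median correction, 24.9 kcal/mol by the calculation: 0.1 kcal/mol apart, inside the margin.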